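`CC[C:1]1=[CH:8][C@H:9]2[CH2:11][CH2:6][C@@H:3]1[C:2](C#N)=[C:4]2C#N`

Two bonds have to break, C9-C11 and C3-C6, and no new link between atoms is made: `CC[C:1]1=[CH:8][C@H:9]2[CH2:11][CH2:6][C@@H:3]1[C:2](C#N)=[C:4]2C#N>>CC[c:1]1[cH:8][cH:9][c:4](C#N)[c:2](C#N)[cH:3]1.[CH2:11]=[CH2:6]`. The step drawn here, read from left to right, is a retro-Diels-Alder loss of an alkene from a bicyclooctadiene to an arene. The reactant `CC[C:1]1=[CH:8][C@H:9]2[CH2:11][CH2:6][C@@H:3]1[C:2](C#N)=[C:4]2C#N` is a bicyclic diene with two bridgehead carbons, C3 and C9, each bearing one hydrogen. Three bridges of two carbons join them. One bridge runs through C1 and C8, which share a double bond; C1 is bonded to C3 and carries an ethyl group, and C8 is bonded to C9 and carries a hydrogen. The second bridge runs through C2 and C4, which also share a double bond; C2 is bonded to C3, C4 is bonded to C9, and each of the two carries a cyano group. The third bridge is saturated and consists of two methylene carbons, with C6 on C3 and C11 on C9. Cut off from the bridgeheads, C6 and C11 leave as ethene `[CH2:11]=[CH2:6]`, and C6-C11 rises to a double bond. The other six carbons make up the new benzene ring of `CC[c:1]1[cH:8][cH:9][c:4](C#N)[c:2](C#N)[cH:3]1`, in which C3 and C9 are ring carbons bearing hydrogen. Counted from the reactant at its lowest located minimum: electronic energies, gas phase, geometries from B3LYP-D3(BJ)/def2-SVP throughout. The barrier of this step: 31.3 kcal/mol at B3LYP-D3(BJ)/def2-SVP; 28.5 kcal/mol at B3LYP-D3(BJ)/def2-TZVP; the move, -2.8 kcal/mol. Over 124 steps of the class, computed alike, that change has a median of -2.5 kcal/mol; its middle eight tenths run from -2.8 kcal/mol to -2.2 kcal/mol: this step lies at the lower edge of that span. What carries over to a next step computed alike is the barrier at B3LYP-D3(BJ)/def2-SVP plus the class's median, with an allowance of 0.3 kcal/mol, as an estimate of the barrier at B3LYP-D3(BJ)/def2-TZVP: in the class itself that held for eight of ten or more of the steps. With nothing added this step's barrier at B3LYP-D3(BJ)/def2-SVP lies 2.8 kcal/mol from the one at B3LYP-D3(BJ)/def2-TZVP; the class's median brings it to 28.8 kcal/mol, which is 0.3 kcal/mol off: within the allowance. The 124 steps counted include this step. With the geometries unchanged, a better level, ωB97M-V/def2-TZVP, gives this step a barrier of 37.2 kcal/mol.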